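Begin with what the drawing of the propyl member shows, `CCC[C:1]1=[C:9](C(F)(F)F)[C@H:2]2CC[C@@H:4]1[C:8]2=[O:6]`. The carbon skeleton is a six-membered ring spanned by a one-carbon bridge. That bridge atom, C8, is joined to C2 and to C4, and it carries O6 by a double bond. C1 and C9 share the ring's double bond, with a trifluoromethyl group on C9 and the propyl group on C1.

The reaction as drawn is `CCC[C:1]1=[C:9](C(F)(F)F)[C@H:2]2CC[C@@H:4]1[C:8]2=[O:6]>>CCC[C:1]1=[CH:4]CC[CH:2]=[C:9]1C(F)(F)F.[C-:8]#[O+:6]`. C2-C8 and C4-C8 break, and C8 leaves with O6 as carbon monoxide. C1-C4 and C2-C9 rise to double bonds, C8-O6 rises to a triple bond, and C9-C1 drops to a single bond.

The second member, `CC(=O)N(C)[C:1]1=[C:9](C(F)(F)F)[C@@H:2]2CC[C@H:4]1[C:8]2=[O:6]`, differs at one position: an acetyl(methyl)amino group stands on C1 in place of the propyl group. Where does that change sit? C1 loses neither of the two bonds that break, but it stands next to C4, which does lose one. C2 is reached from C1 most directly through C9.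

What has to be known, then? Does the change touch the barrier at all? Does the bond beside it, C4-C8, behave any differently from C2-C8, the bond on the other side of the bridge? And where does each member end?

Energies are needed for the opening question, and a convention must be fixed for them: here the level is ωB97M-V/def2-TZVP//B3LYP-D3(BJ)/def2-SVP in the gas phase, energies are told in electronic energy and a barrier is measured from the reactant at its lowest located minimum, save where something else is named. With that settled, the calculation gives the size of the effect: going from the propyl member to the acetyl(methyl)amino member raises the barrier in electronic energy above the reactant at its lowest located minimum at ωB97M-V/def2-TZVP//B3LYP-D3(BJ)/def2-SVP in the gas phase by 1.8 kcal/mol, from 38.6 kcal/mol to 40.4 kcal/mol.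

A pair of barriers leaves the transition states themselves unexamined, and each needs its own inspection. For that purpose, the bond orders are of Wiberg's kind, in the IAO basis and the charges are IAO charges, at B3LYP-D3(BJ)/def2-SVP. Take the propyl member: does C4-C8, beside the group on C1, stand apart from C2-C8? At the transition state of the propyl member, C4-C8 and C2-C8 are about equally far along. The same question goes to the other member, with its acetyl(methyl)amino group in that position: at the transition state of the acetyl(methyl)amino member, C4-C8 and C2-C8 are about equally far along.

Where along the path do these saddle points lie? The transition state is central in both members. What do the two bonds and the atoms C2, C4 and C8 show when the members are set side by side? The two members are about the same in the share of its change in bond order that C2-C8 has made, the share of its change in bond order that C4-C8 has made, the charge on C2, the charge on C4 and the charge on C8, all at the transition state.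

That leaves the end of the path, with the ring product and carbon monoxide apart. The reaction energy in electronic energy between the separate, relaxed molecules of the two sides at ωB97M-V/def2-TZVP//B3LYP-D3(BJ)/def2-SVP in the gas phase for the propyl member, 8.9 kcal/mol, is lower than that for the acetyl(methyl)amino member, 10.5 kcal/mol.

One check remains for a sceptic: does the barrier comparison hang on the method used for the energies? With the method of the geometries themselves, the barrier in electronic energy above the reactant at its lowest located minimum at B3LYP-D3(BJ)/def2-SVP in the gas phase for the propyl member, 35.7 kcal/mol, is lower than that for the acetyl(methyl)amino member, 37.3 kcal/mol.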